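Start with what is drawn: `N#CC[N:7]=[N+:4]=[N-:5].CO[C:6]1=[CH:9]CCC1=O>>CO[C@:6]12C(=O)CC[C@H:9]1[N:5]=[N:4][N:7]2CC#N`. C6 carries a methoxy group and stands next to the ketone carbonyl of the five-membered ring. C9, its partner in the carbon-carbon double bond, carries one hydrogen. N7, at one end of the azide, carries the cyanomethyl group, and N5 is the bare terminal nitrogen. Two bonds must form, N7-C6 and N5-C9.

As drawn, from left to right, this step is a 1,3-dipolar cycloaddition of an azide to an alkene.

What could be inferred about the height of the barrier from these groups alone? The forecaster reasoned that the cyanomethyl group would withdraw electron density from the azide. That should lower the barrier somewhat relative to a plain alkyl azide. The forecaster argued that a fully substituted C6 and a compact bicyclic geometry would push the other way.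

And the energy of the whole step? The forecaster reasoned that trading two pi bonds for two sigma bonds should release energy. It judged that the cis-fused skeleton and the lost conjugation of the enone would offset this only in part.

Any number needs a convention, so that comes next: the setting, unless another is named: electronic energy, ωB97M-V/def2-TZVP//B3LYP-D3(BJ)/def2-SVP, the gas phase, with a barrier measured from the separated molecules. For the saddle point, the calculation finds a barrier that comes to 17.5 kcal/mol above the separated molecules, in electronic energy at ωB97M-V/def2-TZVP//B3LYP-D3(BJ)/def2-SVP in the gas phase. The blind forecast of 21.0 kcal/mol for the barrier in electronic energy above the separated molecules at ωB97M-V/def2-TZVP//B3LYP-D3(BJ)/def2-SVP in the gas phase turned out 3.5 kcal/mol too high.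

Is that the barrier, though? What does the kind of energy do to it? With zero-point energy, the count stands at a barrier that comes to 18.2 kcal/mol above the separated molecules, in electronic energy with zero-point energy at ωB97M-V/def2-TZVP//B3LYP-D3(BJ)/def2-SVP in the gas phase.

The enthalpy of activation is the enthalpy of the transition state minus the enthalpy of the starting point, with zero-point and thermal energy included.

The enthalpy count comes out as a barrier that comes to 17.8 kcal/mol above the separated molecules, in enthalpy at ωB97M-V/def2-TZVP//B3LYP-D3(BJ)/def2-SVP in the gas phase. Free energy brings a barrier that comes to 31.6 kcal/mol above the separated molecules, in free energy (harmonic, 1 atm) at ωB97M-V/def2-TZVP//B3LYP-D3(BJ)/def2-SVP in the gas phase. What about the low modes? Treating them after Grimme yields a barrier that comes to 32.2 kcal/mol above the separated molecules, in free energy (low modes after Grimme, 1 atm) at ωB97M-V/def2-TZVP//B3LYP-D3(BJ)/def2-SVP in the gas phase. And the standard state? The harmonic treatment now stands at a barrier that comes to 29.7 kcal/mol above the separated molecules, in free energy (harmonic, 1 M) at ωB97M-V/def2-TZVP//B3LYP-D3(BJ)/def2-SVP in the gas phase. The treatment after Grimme reaches a barrier that comes to 30.3 kcal/mol above the separated molecules, in free energy (low modes after Grimme, 1 M) at ωB97M-V/def2-TZVP//B3LYP-D3(BJ)/def2-SVP in the gas phase.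

One question remains open: from where is the count made? A second starting point gives the electronic count as a barrier that comes to 27.6 kcal/mol above the complex of the two partners, in electronic energy at ωB97M-V/def2-TZVP//B3LYP-D3(BJ)/def2-SVP in the gas phase. The free-energy count shows a barrier that comes to 29.7 kcal/mol above the complex of the two partners, in free energy (harmonic, 1 atm) at ωB97M-V/def2-TZVP//B3LYP-D3(BJ)/def2-SVP in the gas phase. How far apart do the two zeros lie at the geometry level? Counted from the complex of the two partners the barrier in electronic energy at B3LYP-D3(BJ)/def2-SVP in the gas phase is 14.3 kcal/mol higher than counted from the separated molecules. One caution: in a basis of this size each partner borrows the other's basis functions once the two are close, which lowers the complex and the transition state by a few kcal/mol against the separated molecules (basis-set superposition).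

Where does the step lead? The path has a reaction energy of -18.1 kcal/mol between the minima at the two ends of the path, in electronic energy at ωB97M-V/def2-TZVP//B3LYP-D3(BJ)/def2-SVP in the gas phase. The geometry level has a reaction energy of -11.5 kcal/mol between the minima at the two ends of the path, in electronic energy at B3LYP-D3(BJ)/def2-SVP in the gas phase. The full reaction has a reaction energy of -29.2 kcal/mol between the separate, relaxed molecules of the two sides, in electronic energy at ωB97M-V/def2-TZVP//B3LYP-D3(BJ)/def2-SVP in the gas phase. The blind forecast of -26.0 kcal/mol for the reaction energy in electronic energy between the separate, relaxed molecules of the two sides at ωB97M-V/def2-TZVP//B3LYP-D3(BJ)/def2-SVP in the gas phase turned out 3.2 kcal/mol too high.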